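The forecaster thought at once of a sigmatropic shift of an allyl vinyl ether. The reactant `C/[CH:6]=[CH:5]\[CH2:3][O:1]/[CH:9]=[CH:4]/F` carries an oxygen, O1, between an allyl fragment made of C3, C5 and C6 and a vinyl fragment made of C9 and C4. The product is `C[C@@H:6]([CH:5]=[CH2:3])[C@H:4](F)[CH:9]=[O:1]`. As drawn, O1-C3 breaks and C4-C6 forms, while C9-O1 rises to a double bond and C3-C5 rises to a double bond; C4-C9 drops to a single bond and C5-C6 drops to a single bond. A methyl group stands on C6 and a fluorine on C4. The path considered passes through a chair.

The forecaster reasoned that the cis methyl group would have to take a pseudo-axial place in the chair, and it reasoned that this would push the barrier up relative to an unsubstituted case. The forecaster argued that the bond-forming end of the enol ether fragment would carry partial negative character at the transition state. It thought that the lone pairs of fluorine would interact unfavourably with such character, so acceleration was not expected and a slight retardation might follow. The barrier was therefore expected to lie somewhat above the range that the forecaster thought typical of unsubstituted systems.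

On the geometry, the forecaster pictured a breaking carbon-oxygen bond already stretched and a forming carbon-carbon bond still long, since it assumed that bond breaking would run slightly ahead of bond making. The forecaster judged that both bonds would stand roughly midway between their reactant and product values, and it concluded that the transition state would be central.

The optimised saddle point, whose reacting atoms form a ring of six atoms, has a single imaginary frequency of 409i cm-1. The breaking bond starts as O1-C3 measuring 1.43 Å at the reactant end of the path, and the saddle point shows O1-C3 measuring 1.95 Å at the transition state. For this bond, the forecast of 1.95 Å for O1-C3 was exactly right, which counts as a hit. The new bond appears there as C4-C6 measuring 2.38 Å, against C4-C6 measuring 1.54 Å at the product end of the path. The blind forecast of 2.25 Å for C4-C6 at the transition state was 0.13 Å too short, which counts as a hit.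

How far have the two bonds come? A note on terms: by bond order is meant the Wiberg bond order in the IAO basis, by charge the IAO charge, at B3LYP-D3(BJ)/def2-SVP. In the calculation, O1-C3 has covered 56% of the way to its product bond order at the transition state, and C4-C6 has covered 28% of the way to its product bond order. The forming bond thus falls short of the roughly midway position that the forecaster expected for it. The four bonds that only change order are found as C9-O1 with a bond order of 1.40, C3-C5 with a bond order of 1.40 and C4-C9 with a bond order of 1.46, with C5-C6 with a bond order of 1.51 completing the ring. Over the pair O1-C3 and C4-C6, the two forming and breaking bonds have made 42% of their change in bond order on average. On the position of the saddle point, the blind forecast that the transition state would be central holds: the saddle point is central.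

There remains the energy, and a convention is needed: what follows is electronic energy at ωB97X-D/def2-TZVP on geometries from B3LYP-D3(BJ)/def2-SVP in the gas phase wherever nothing else is named, with each barrier counted from the reactant at its lowest located minimum. The rearrangement has a -21.4 kcal/mol reaction energy in electronic energy between the separate, relaxed molecules of the two sides at ωB97X-D/def2-TZVP//B3LYP-D3(BJ)/def2-SVP in the gas phase. The medium was also varied: going from the gas phase to the SMD (solvation model based on density) continuum model of toluene at B3LYP-D3(BJ)/def2-SVP, in electronic energy, moves the barrier, counted from the reactant at its lowest located minimum, by 0.4 kcal/mol, which counts as about the same. Likewise, going from the gas phase to the SMD (solvation model based on density) continuum model of acetonitrile at B3LYP-D3(BJ)/def2-SVP, in electronic energy, moves the barrier, counted from the reactant at its lowest located minimum, by 0.5 kcal/mol, which counts as about the same. Among the other functionals, one finds a barrier in electronic energy above the reactant at its lowest located minimum at M06-2X/def2-TZVP//B3LYP-D3(BJ)/def2-SVP in the gas phase that comes to 29.6 kcal/mol. The chair saddle point gives a barrier in electronic energy above the reactant at its lowest located minimum at ωB97X-D/def2-TZVP//B3LYP-D3(BJ)/def2-SVP in the gas phase that comes to 29.4 kcal/mol. As to its height, the blind forecast of 29.0 kcal/mol for the barrier in electronic energy above the reactant at its lowest located minimum at ωB97X-D/def2-TZVP//B3LYP-D3(BJ)/def2-SVP in the gas phase was 0.4 kcal/mol too low, which counts as a hit.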